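The thiophene stays the same on both sides of this step, with its methylthio group, its thiadiazole and the ethylamino group on that thiadiazole. The six-membered ring fused to the thiophene keeps its carbon frame as well. I write the step out in full. `CCNc1nnc(-c2sc(SC)c3c2CCC[C:2]3=[O:3])s1.[RuH:6]<-1<-2<-3<-4<-5<-6([N](S(C)(=O)=O)CC[NH2:4]6)<-[cH]6[cH]5[cH]1[cH]4[cH]3[cH]62>>CCNc1nnc(-c2sc(SC)c3c2CCC[C@H:2]3[OH:3])s1.[Ru:6]<-1<-2<-3<-4<-56([NH:4]CC[N]6S(=O)(C)=O)<-[cH]6[cH]1[cH]5[cH]2[cH]4[cH]36`

The step is the reduction of a carbonyl group by a ruthenium hydride and the amine bound beside it. I read the labels first: C2 is the ketone carbon in the six-membered ring, and O3 is its oxygen. Ru6 holds H6, and N4, bonded to Ru6, holds H4. The source of energies and geometries is the neural network potential OrbMol v2. The ligands of Ru6 at the start include benzene and a mesylated ethylenediamine. By the drawing, C2-H6 and O3-H4 form while Ru6-H6 and N4-H4 break. I follow Ru6, H6, C2, O3, H4 and N4 around a six-membered ring as these atoms meet. The two drawn molecules form a single complex at the start and at the end. The aromatic ring on C2 faces the ring ligand of Ru6, and the opposite arrangement was not computed.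

The forecaster saw the drawing, the kind of step, the method and a note on the starting form, but no number. The forecaster read the hydride on ruthenium and the acidic proton on the neighbouring amine as a pair, and it expected a concerted, asynchronous passage through a six-membered ring, with H6 running ahead to C2 and H4 lagging on N4 while already hydrogen-bonded to O3. It judged the carbonyl a poor acceptor, pushed on by the electron-rich thiophene and its sulfur donor, and it noted that reduction gave up that conjugation. It reasoned that the mesyl group made the metal slightly less hydridic yet helped it accept the amido form, and that an edge-to-face contact between the aromatic ring and the benzene ligand stabilised the saddle point. It concluded that counting from the complex at the outset, with nothing around it, left a modest barrier. It expected a mildly uphill step, as the products gave up a metal hydride and a conjugated carbonyl, with nitrogen-to-metal pi donation and a retained hydrogen bond from the alcohol to N4 paying back part of the cost. From an uphill step and a weak acceptor it inferred a fairly late hydride transfer, with C2-H6 still short of complete bonding and Ru6-H6 only stretched, the hydride remaining in contact with the metal.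

Now I turn to the calculation. OrbMol v2 imitates ωB97M-V/def2-TZVPD; a small network trained at this level on similar steps corrected the electronic energies. Zero-point energy is missing from the electronic energies, and a hydrogen moves in this step. Counting starts at the starting form, with gas-phase electronic energy. The path takes a climb of 19.0 kcal/mol to the saddle point. A single arrangement and conformer of the partners was followed, and a lower one is not ruled out. The guess for the barrier, 10.0 kcal/mol, turned out 9.0 kcal/mol too low. The second minimum sits 10.1 kcal/mol above the first. The guess for end minus start, 5.0 kcal/mol, turned out 5.1 kcal/mol too low. That leaves 8.9 kcal/mol for the reverse step.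

I open the geometry next. The hydride still bridges metal and carbon at the transition state, nearer to carbon, while the proton is on the move. I start with H6. C2-H6 is 1.19 Å at the top. For C2-H6 at the saddle point the forecast came to 1.50 Å, 0.31 Å too long. Ru6-H6 is 1.92 Å at the top. For Ru6-H6 at the saddle the guess was 1.73 Å, 0.19 Å too short. Then I take H4. N4-H4 is 1.22 Å at the top, and at the top O3-H4 reads 1.28 Å. I line up the angles after that. The angle N4-H4-O3 is 168° at the top, and the angle Ru6-H6-C2 is 151° at the top. Two heavy-atom distances finish my list. Ru6-N4 is 2.08 Å at the top, and at the top O3-C2 comes to 1.34 Å. Bond lengths at the start and the end are left out, as too few were checked. My last note concerns the path itself. The path runs through to the alcohol, and it is less sure that no ion pair, with the hydride alone moved, lies on the way behind a saddle point of its own.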